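Let us put on the board the two bonds that matter in this reaction, `C(CN1CC[C@H](C1=O)N1C([C@H]2[N:9](CCC2)C1(C)C)=O)(N)=O.c1([CH2:2][Br:6])ccc(F)cc1>>CC1(C)N([C@@H]2CCN(CC(N)=O)C2=O)C(=O)[C@@H]2CCC[N@@+:9]21[CH2:2]c1ccc(F)cc1.[Br-:6]`: N9-C2 forms and C2-Br6 breaks. In kind, the step is an SN2 attack on an alkyl halide by a tertiary amine.

Let us read the reacting atoms as drawn. The substrate holds two fused five-membered rings. N9 sits at the fusion and is bonded to three carbons: a ring methylene, a ring carbon bearing two methyl groups, and the fusion carbon next to a ring carbonyl. In the fluorobenzyl bromide, C2 carries two hydrogens, a bromine and a benzene ring, and that ring has fluorine para to the methylene. In the product, N9 has four carbon neighbours and a positive formal charge, and Br6 is a bromide anion.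

So we have some questions to put. How long is C2-Br6 in the reactant, and what are the two reacting distances at the saddle point? On the left of the board we write C2-Br6 at 1.96 Å in the path's first minimum. Beside it we write N9-C2 at 1.95 Å and C2-Br6 at 2.64 Å at the saddle. For comparison, the right of the board has an N9-C2 separation of 1.54 Å at the path's end.

Charges and Wiberg bond orders are those of GFN2-xTB. What bond order does each of our two bonds carry at the saddle point? We find N9-C2 with a bond order of 0.38 at the transition state, and C2-Br6 with a bond order of 0.41.

Which molecule gives electrons to the other? Here the substrate has given up charge at the transition state, and the fluorobenzyl bromide has taken up charge at the saddle point.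

Now we come to the last question on the board: how high is this step?

The origin of both energies and geometries is OrbMol v2, which is a neural network potential. Barriers start from the complex of the two partners, in gas-phase electronic energy, if nothing else is said. For this step, the calculation returns a 31.0 kcal/mol barrier. The path was traced from a single starting conformer. The potential was fitted to ωB97M-V with def2-TZVPD.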